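`COC(=O)[C:8](C)=[N+:6]=[N-:1].FC[C:3]#[CH:7]`

Take the ring of five atoms in which the bonds change: C8, N6 and N1 from one partner, C3 and C7 from the other. The reaction as drawn is `COC(=O)[C:8](C)=[N+:6]=[N-:1].FC[C:3]#[CH:7]>>COC(=O)[C@:8]1(C)[N:6]=[N:1][C:3](CF)=[CH:7]1`. The step drawn here, read from left to right, is a 1,3-dipolar cycloaddition of a diazo compound to an alkyne.

Read the left side as a chemist reading a bottle label. C8 carries a methyl group and the ester group, and it is double-bonded to N6. N6 bears the formal plus charge and is joined to the end nitrogen N1, which bears the formal minus charge. In the other partner, C7 is the terminal alkyne carbon with its hydrogen, and C3 carries the fluoromethyl group. Two new bonds form, C8-C7 and N1-C3, so the chain of three atoms and the pair of alkyne carbons close into a ring. As drawn, that ring holds three carbons and two nitrogens. C8-N6 drops to a single bond, and C7-C3 is triple on the left and double on the right. C8 ends up as a ring carbon holding both the methyl group and the ester group, with a defined stereocentre in the drawing.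

Two conventions come in here. Unless the sentence names something else, read every energy as electronic energy at B3LYP-D3(BJ)/def2-SVP in the gas phase and every barrier as measured from the complex of the two partners. Also, by bond order is meant the Wiberg bond order in the IAO basis.

The atoms to watch are C8 and C7, and N1 and C3. 3% of the way along the stretch of the path in which the bonds change, the electronic energy at B3LYP-D3(BJ)/def2-SVP in the gas phase lies 10.2 kcal/mol above the complex of the two partners; C8-C7 measures 2.54 Å (bond order 0.07), N1-C3 measures 2.60 Å (0.05).

Where does the transition state lie on this stretch? 32% of the stretch of the path in which the bonds change lies before the transition state.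

How high does it stand? The climb comes out as a 17.5 kcal/mol barrier above the complex of the two partners, in electronic energy at B3LYP-D3(BJ)/def2-SVP in the gas phase. A second energy calculation on the same structure returns an 18.8 kcal/mol barrier above the complex of the two partners, in electronic energy at ωB97M-V/def2-TZVP//B3LYP-D3(BJ)/def2-SVP in the gas phase.

How far have the two forming bonds come at that point? At the transition state the two forming bonds stand, on average, at 28% of their change in bond order; under 40% counts as early and over 60% as late, so it is early; the per cent of the stretch measures something else, the place on the way. The path has a single stage.

The ester carbonyl on C8 stays outside the ring, and the transition state is s-trans: the oxygen lies on the side of its bond to C8 away from the double bond C8-N6.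

Now back to C8, C7, N1 and C3, this time beyond the transition state. 97% of the way along the stretch of the path in which the bonds change, the electronic energy at B3LYP-D3(BJ)/def2-SVP in the gas phase lies 29.5 kcal/mol below the complex of the two partners; C8-C7 measures 1.54 Å (bond order 0.97), N1-C3 measures 1.56 Å (0.97).

The point at 97% of that stretch is not the path's end: its energy stands 12.2 kcal/mol above the minimum at the product end of the path. The step carries a reaction energy of -41.7 kcal/mol between the minima at the two ends of the path, in electronic energy at B3LYP-D3(BJ)/def2-SVP in the gas phase.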